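Notes to self, straight from the drawing: `C[S@+:1]([CH2-:5])[CH2:9][CH2:3]c1ccc(Cl)cc1>>C[S:1][CH3:5].Clc1ccc([CH:3]=[CH2:9])cc1`. Sulfur S1 carries a positive formal charge and three carbon groups: a methyl group, the methylene C5 with a negative formal charge, and the methylene C9 of a two-carbon chain. S1 is drawn with defined stereochemistry. C9 is bonded to C3, the benzylic carbon, and C3 bears H3, a second hydrogen and a phenyl ring with chlorine para to the chain. The step drawn here, read from left to right, is an alpha',beta elimination of a free sulfonium ylide over five centres, the ylide carbon taking the beta hydrogen, giving an alkene and a sulfide. In the labels, C5 is the ylide carbon and H3 is the beta hydrogen. Two bonds break: H3-C3 and C9-S1. One new bond forms, H3-C5. C3-C9 rises to a double bond. The sulfide `C[S:1][CH3:5]` is new in that C5 is now a methyl group, with the former H3 as its third hydrogen, and S1 bears two methyl groups and no formal charge. The alkene `[CH2:9]=[CH:3]c1ccc(Cl)cc1` is new in its terminal double bond: C3 now bears one hydrogen and the ring, and C9 is a methylene end. The two barriers told here count from the reactant at its lowest located minimum; in this class one molecule passes through the saddle point; all at B3LYP-D3(BJ)/def2-SVP, geometries and harmonic frequencies too, as an ideal gas at 298.15 K and 1 atm. The Gibbs free energy of activation is the electronic barrier plus the changes in zero-point energy and thermal enthalpy, plus the entropy term, which is minus the temperature times the change in entropy. For this step the calculation gives 8.6 kcal/mol in electronic energy and 7.8 kcal/mol in free energy: its correction is -0.8 kcal/mol. Among 62 steps of this class the correction runs from -2.4 kcal/mol to -1.3 kcal/mol in four cases of five, with -1.9 kcal/mol as its median; the step told here lies over that range. An estimate for a further step of the class: its electronic barrier with 1.9 kcal/mol taken off, give or take 0.6 kcal/mol; at least four counted steps in five bear that out. On this step the rule predicts 6.7 kcal/mol, the calculation finds 7.8 kcal/mol, 1.1 kcal/mol away, outside the margin. On the same geometries the more reliable ωB97M-V/def2-TZVP gives this step an electronic barrier of 16.9 kcal/mol.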